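`[BH3-:6][NH3+:8].N#Cc1ccc([C:7](C(F)F)=[O:4])cc1`

Which of the bonds H8-O4, H6-C7, H8-N8 and B6-H6 have to be made and which broken in `[BH3-:6][NH3+:8].N#Cc1ccc([C:7](C(F)F)=[O:4])cc1>>[BH2:6][NH2:8].N#Cc1ccc([C@@H:7](C(F)F)[OH:4])cc1`?

As drawn, from left to right, this step is a transfer of two hydrogens from an amine borane to a carbonyl group.

Two bonds break, B6-H6 and H8-N8, and two form, H6-C7 and H8-O4: H6 passes from B6 to C7, and H8 passes from N8 to O4.

What sits at the atoms that give up hydrogen? The amine borane `[BH3-:6][NH3+:8]` has B6 joined to N8 by a single bond, with three hydrogens on each of these atoms, H6 among those on B6 and H8 among those on N8. B6 bears a formal negative charge and N8 a formal positive charge.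

What sits at the atoms that take up hydrogen? In the ketone `N#Cc1ccc([C:7](=[O:4])C(F)F)cc1`, C7 is double-bonded to O4 and carries a difluoromethyl group and a benzene ring, and that ring bears a cyano group para to C7.

What do the two products look like? C7-O4 drops to a single bond. In the alcohol `N#Cc1ccc([C@H:7]([OH:4])C(F)F)cc1`, C7 carries the former H6 beside the difluoromethyl group and the benzene ring, and it is drawn as a stereocentre, while O4 carries the former H8. In `[BH2:6][NH2:8]`, B6 and N8 each carry two hydrogens, and neither bears a formal charge.

No structure was relaxed in a solvent model: each such model acts on the gas-phase geometries as they are; all barriers rest on electronic energies from B3LYP-D3(BJ)/def2-SVP; the zero of every barrier is the separated molecules.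

For this step the calculation gives a barrier of 3.8 kcal/mol in a conductor-like polarizable continuum model of acetonitrile and of 5.3 kcal/mol in the SMD (solvation model based on density) continuum model of acetonitrile; the shift with the change of model is +1.5 kcal/mol.

With 292 steps of this class counted, the barrier shifts by a median of +1.4 kcal/mol, in eight of ten steps by +1.1 kcal/mol to +1.6 kcal/mol; this step, itself counted, lies within that span.

If a further step of this class is in question, to get the barrier in the SMD model of acetonitrile, add 1.4 kcal/mol to the one in the conductor-like model of acetonitrile; the margin that goes with the estimate is 0.3 kcal/mol (so far does the span reach from its median); the margin is on the shift alone, not on how true either model is.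

This step's barrier by the rule is 3.8 kcal/mol plus 1.4 kcal/mol, which is 5.2 kcal/mol; computed in the SMD model of acetonitrile, the barrier is 5.3 kcal/mol, a distance of 0.1 kcal/mol, inside the margin; without the 1.4 kcal/mol of the rule the gap is 1.5 kcal/mol.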